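How high is the barrier for this ring closure, and how far does that number differ from one calculation to the next?

Start with the groups on the reacting atoms in `CC(=O)[C:5]#[N+:9][O-:3].CO/[CH:2]=[CH:6]/C#N>>CO[C@@H:2]1[O:3][N:9]=[C:5](C(C)=O)[C@H:6]1C#N`. In the molecule on the left, C5 bears the acetyl group and is triply bonded to N9, and N9 carries O3; the drawing puts a formal plus charge on N9 and a formal minus charge on O3. In the other molecule C2 and C6 share a double bond: C2 bears the methoxy group, C6 bears the cyano group, each holds one hydrogen, and the two groups are drawn trans across that bond.

The product shows which ends meet. O3 is now bonded to C2, the carbon with the methoxy group, and C5 is bonded to C6, the carbon with the cyano group. So C5-C6 forms and O3-C2 forms: two new bonds in the same step. A ring closes, and as drawn it has five atoms, running C2, O3, N9, C5, C6 and back to C2. Inside that ring C6-C2 drops to a single bond, and C5-N9 drops from a triple to a double bond. The formal charges on N9 and O3 are gone, and the product is drawn with no charge anywhere. C2 ends with two oxygens on it, O3 and the methoxy oxygen, beside its hydrogen and C6. C5 keeps the acetyl group, and C6 keeps the cyano group. The acetyl, cyano and methoxy groups come through unchanged as drawn, and no hydrogen moves. At the saddle point the reacting atoms form a ring of five atoms.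

No structure was relaxed in a solvent: each number there rests on single points at the gas-phase geometries and is set against the gas phase; energies are electronic, at B3LYP-D3(BJ)/def2-SVP, the barrier counted from the complex of the two partners; 0.5 kcal/mol or less counts as about the same. The calculation gives this step a barrier of 16.6 kcal/mol in the gas phase. In the conductor-like model acetonitrile lowers the barrier by 3.1 kcal/mol and toluene lowers it by 1.6 kcal/mol. In SMD acetonitrile lowers the barrier by 3.0 kcal/mol and toluene lowers it by 0.3 kcal/mol: the second counts as about the same as in the gas phase. Between the conductor-like model and SMD the barrier differs most for toluene: by 1.3 kcal/mol, SMD's being the higher. Charges are IAO charges. The labelled atoms are C2, O3, N9, C5 and C6 as drawn: C5-C6 and O3-C2 are the new bonds, C6-C2 drops to a single bond, C5-N9 drops from a triple to a double bond, and N9-O3 is drawn single on both sides. The labelled atoms bear 0.16 e less charge, whatever its sign, at the transition state than at the reactant end of the path. Take 100 steps computed alike whose labelled atoms bear over 0.10 e less charge, signs aside, at the transition state: acetonitrile in the conductor-like model lowers the barrier in 31 of them, leaves it about the same in 35 and raises it in 34; this step is among the 31 with the lower barrier; in SMD acetonitrile lowers this step's barrier.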